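Student: What happens when these two molecules meet in `CC(=O)[N-:5][N+:6](C)=[CH2:1].COC(=O)[CH:4]=[CH2:8]>>COC(=O)[C@@H:4]1[N:5](C(C)=O)[N:6](C)[CH2:1][CH2:8]1`, and how high is the barrier?

Tutor: Begin with the groups on and next to the reacting atoms. The azomethine imine `CC(=O)[N-:5][N+:6](C)=[CH2:1]` carries an acetyl group on N5, and N5 bears the negative formal charge. Beside N5 stands N6, which bears the positive formal charge and a methyl group. N6 is double-bonded to C1, a methylene end with two hydrogens. The alkene `COC(=O)[CH:4]=[CH2:8]` has a methyl ester group and one hydrogen on C4. Its other alkene carbon, C8, is a methylene end with two hydrogens. Neither C1 nor C8 carries any group beyond its hydrogens. The step drawn here, read from left to right, is a 1,3-dipolar cycloaddition of an azomethine imine to an alkene.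

Now take the bonds. The three-atom unit of N5, N6 and C1 reacts at its two ends, N5 and C1, and the alkene reacts at C4 and C8. Two bonds form: C1-C8 joins the two methylene ends, and N5-C4 joins the nitrogen with the acetyl group to the carbon with the ester group. In the same step C1-N6 drops to a single bond, and C8-C4 drops to a single bond. No bond breaks as drawn, and the acetyl, methyl and ester groups stay on the atoms that carried them.

The product `COC(=O)[C@@H:4]1[N:5](C(C)=O)[N:6](C)[CH2:1][CH2:8]1` holds a new five-membered ring of three carbons and two adjacent nitrogens. It has no formal charges, and C4 is now a stereocentre, bearing the ester group, one hydrogen, N5 and C8.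

Geometries from B3LYP-D3(BJ)/def2-SVP; on them electronic energies in the gas phase, barriers from the complex of the two partners. The path computed for this step runs through the exo saddle point. At B3LYP-D3(BJ)/def2-SVP the saddle point lies 0.1 kcal/mol below the separated molecules and above the complex to which they first bind, 6.6 kcal/mol below them: the barriers here count from that complex. One caution: in a basis of this size each partner borrows the other's basis functions once the two are close, which lowers the complex and the transition state by a few kcal/mol against the separated molecules (basis-set superposition). At B3LYP-D3(BJ)/def2-SVP this step's barrier is 6.5 kcal/mol, at B3LYP-D3(BJ)/def2-TZVP 8.6 kcal/mol: a move by +2.1 kcal/mol. Its class, 133 steps computed alike, has a median of +2.3 kcal/mol for that change, with eight of ten from +1.6 kcal/mol to +2.9 kcal/mol: this step lies inside that span. Add the class's median to a barrier at B3LYP-D3(BJ)/def2-SVP: in eight of ten or more of these steps the sum lay within 0.7 kcal/mol of the barrier at B3LYP-D3(BJ)/def2-TZVP; on a next step of the class allow for as much. For this step the sum is 8.8 kcal/mol and the barrier at B3LYP-D3(BJ)/def2-TZVP 8.6 kcal/mol: 0.2 kcal/mol apart, within the allowance; without the median added the miss is 2.1 kcal/mol; this step is itself among the 133 steps counted.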